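`C[C@@:1]1([C:4](=O)c2ccco2)[CH:8]=[CH:9][CH:2]=[CH:7]1`

The ring of the reactant has five carbon atoms. One of them, C1, carries two groups as drawn: a methyl group and an acyl group bonded through its carbonyl carbon C4, which bears a furan ring on its other side. The ring neighbours of C1 are C8 and C7, each with one hydrogen, and C9 and C2 complete the ring. Drawn double bonds join C8 to C9 and C2 to C7. The reaction as drawn is `C[C@@:1]1([C:4](=O)c2ccco2)[CH:8]=[CH:9][CH:2]=[CH:7]1>>C[C:1]1=[CH:7][CH:2]=[CH:9][C@H:8]1[C:4](=O)c1ccco1`. Read from the two structures, C4 leaves C1 and the methyl group stays behind on that atom. C4-C8 forms and C4-C1 breaks. C1-C7 rises to a double bond, as does C9-C2, while C8-C9 and C2-C7 each drop to a single bond.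

The step drawn here, read from left to right, is a [1,5]-sigmatropic shift of an acyl group around a cyclopentadiene ring.

The forecaster reasoned that the carbonyl carbon C4 should bridge C1 and C8 with ease. Its low-lying empty orbital was expected to accept density from the ring as the old bond loosened. The furan ring was expected to spread that density further. The forecaster judged the height of the barrier from this stabilisation. The forecaster pictured C4 at roughly equal distance from C1 and C8 in the transition state. Bond breaking and bond forming were expected to be coupled and to run together. The path was expected to be smooth, with a single maximum and one stage. The transition state was expected near the middle of the path.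

Now to the calculation. What follows is electronic energy at B3LYP-D3(BJ)/def2-SVP in the gas phase wherever nothing else is named, with each barrier counted from the minimum at the reactant end of the path. The charges are IAO charges and the bond orders are of Wiberg's kind, in the IAO basis.

C4 is the atom to watch, with its bonds C4-C8 and C4-C1. 26% into the stretch of the path in which the bonds change, the electronic energy at B3LYP-D3(BJ)/def2-SVP in the gas phase stands at 13.1 kcal/mol above the minimum at the reactant end of the path; C4-C8 is 2.12 Å long (bond order 0.13), C4-C1 is 1.64 Å long (0.81).

Where does the transition state lie? The transition state comes at 51% of the stretch of the path in which the bonds change. The blind forecast that the transition state would be central holds: judged by how far the bond changes have come at the transition state, 50% on average (under 40% early, over 60% late), the transition state is central; the per cent of the stretch says where it lies on the way, which is another measure.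

How high does the energy stand there? The climb comes to a barrier in electronic energy above the minimum at the reactant end of the path at ωB97M-V/def2-TZVP//B3LYP-D3(BJ)/def2-SVP in the gas phase that comes to 26.7 kcal/mol. Along the path itself the calculation finds a barrier in electronic energy above the minimum at the reactant end of the path at B3LYP-D3(BJ)/def2-SVP in the gas phase that comes to 24.1 kcal/mol. For the height, the blind forecast of 23.0 kcal/mol for the barrier in electronic energy above the minimum at the reactant end of the path at B3LYP-D3(BJ)/def2-SVP in the gas phase lies 1.1 kcal/mol under the calculated value and counts as a hit.

How far along are C4-C1 and C4-C8 at the transition state? C4-C1 and C4-C8 are about equally far along at the transition state. Over the whole stretch, C4-C1 is half changed at 50% of the stretch of the path in which the bonds change. For the bond that forms, C4-C8 is half changed at 52% of that stretch. On the sequence of the two bonds, the blind forecast that the two bonds would change together along the path holds: along the path C4-C1 and C4-C8 change together. The forecast that the path would run in one stage holds: along the path the bonds change in one stage.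

C4-C8 and C4-C1 are again the bonds to look at. 98% into the stretch of the path in which the bonds change, the electronic energy at B3LYP-D3(BJ)/def2-SVP in the gas phase stands at 5.6 kcal/mol above the minimum at the reactant end of the path; C4-C8 is 1.55 Å long (bond order 0.90), C4-C1 is 2.28 Å long (0.07).

The point at 98% of that stretch is not the path's end: its energy stands 9.3 kcal/mol above the minimum at the product end of the path. The calculation gives a reaction energy in electronic energy between the minima at the two ends of the path at B3LYP-D3(BJ)/def2-SVP in the gas phase that comes to -3.7 kcal/mol.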